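In `COC[C@H:8]1[CH2:5][C:2](C(F)(F)F)=[N:7]1>>COC/[CH:8]=[N:7]\[C:2](C(F)(F)F)=[CH2:5]`, C5-C8 breaks, N7-C8 rises to a double bond, C2-N7 drops to a single bond and C5-C2 rises to a double bond, while no new pair of atoms is joined. The reactant is a four-membered ring of three carbons and one nitrogen, and the ring holds one carbon-nitrogen double bond. Going round it, C2 is joined to C5, C5 to C8, C8 to N7 and N7 back to C2. C2 is the doubly bonded ring carbon and carries the trifluoromethyl group. C5 is the ring methylene, lying between C2 and C8. C8 is the one stereocentre of the reactant, drawn with a single hydrogen and a methoxymethyl group, and it is singly bonded to N7. The product is an open chain in which N7 stands between two carbons, joined to C8 by the new double bond and to C2 by a single bond. C8 is now a doubly bonded carbon with one hydrogen, C5 has become a terminal methylene, and C2 is the inner carbon of the new carbon-carbon double bond.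

The numbers of 40 reactions of our own computing, each, as drawn, a four-electron ring opening of a 1-azetine, stand together on a card (a summary in numbers, counted over reactions of one class) of this reaction's class; these reactions all start from a 1-azetine with a trifluoromethyl group at position 2 and a group at position 4; the card takes, of each reaction, the path that forms the new carbon-nitrogen double bond in the (Z) form. All energies here are electronic, at ωB97M-V/def2-TZVP//B3LYP-D3(BJ)/def2-SVP in the gas phase, and a barrier is measured from the minimum at the reactant end of the path. With 39.2 kcal/mol as their median, eight of ten of the card's barriers fall between 36.0 kcal/mol and 41.2 kcal/mol. On its own members, one left out at a time, the card's estimate errs by 1.6 kcal/mol on the mean and stays within two kcal/mol for 72% of them. The estimate for this reaction is 39.2 kcal/mol: the median of the members beside it. Computed for this reaction itself, the barrier is 37.6 kcal/mol. That lies inside the span of the card's middle eight tenths. The estimate is 1.6 kcal/mol too high; this miss is about as large as the card's mean error, 1.6 kcal/mol. At the saddle point, for C5-C8 eight of ten of the card's reactions have 2.13 Å to 2.16 Å, the card estimates 2.15 Å, and the calculation gives 2.14 Å.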